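Start with the groups on and next to the reacting carbons in `F[C:5]([CH:7]=[CH2:1])=[CH2:8].N#C[C:2]#[C:4]C#N>>N#C[C:2]1=[C:4](C#N)[CH2:8][C:5](F)=[CH:7][CH2:1]1`. As drawn, from left to right, this step is a Diels-Alder reaction with an alkyne as the dienophile.

The diene is `[CH2:1]=[CH:7][C:5](=[CH2:8])F`, a chain of four carbons, C1, C7, C5 and C8, with two double bonds, C1-C7 and C5-C8. Its two ends, C1 and C8, are both methylene ends, each carrying two hydrogens and nothing else. C7 carries one hydrogen. C5 carries the one substituent on the diene, a fluorine atom, so the fluorine sits on an inner carbon: C5 is bonded directly to the end carbon C8, while C7 stands between C5 and the end carbon C1.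

The alkyne is `N#C[C:2]#[C:4]C#N`, a triple bond C2-C4 with a cyano group on each carbon. Neither alkyne carbon bears a hydrogen, and the two ends of the alkyne are alike as drawn. The labels pair C1 with C2 and C8 with C4.

Two bonds form: C1-C2 joins one end of the diene to one alkyne carbon, and C8-C4 joins the other end of the diene to the other alkyne carbon. In the same step C1-C7 drops to a single bond, C5-C8 drops to a single bond, and C7-C5, drawn single in the diene, rises to a double bond. The triple bond C2-C4 becomes a double bond. At the saddle point the reacting atoms form a ring of six atoms.

What is new in the product, `N#C[C:2]1=[C:4](C#N)[CH2:8][C:5](F)=[CH:7][CH2:1]1`, is a six-membered carbon ring. One of its double bonds, C2-C4, has a cyano group on each carbon, and the other, C7-C5, has the fluorine on C5. C1 and C8 each keep their two hydrogens as ring members.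

B3LYP-D3(BJ)/def2-SVP, gas phase, for energies, geometries and harmonic frequencies alike; in this class two molecules meet at the saddle point, and both barriers count from the separated molecules. The energy that vibrations keep at absolute zero, the zero-point energy, differs between starting point and saddle point: that difference is added. In electronic energy 13.1 kcal/mol, with zero-point energy 13.9 kcal/mol: this reaction's correction comes to +0.8 kcal/mol. 78 reactions counted for the class: a median correction of +1.0 kcal/mol, four in five between +0.6 kcal/mol and +1.2 kcal/mol. For a further reaction of the class: its electronic barrier plus 1.0 kcal/mol, margin 0.4 kcal/mol: enough in at least four of five counted reactions. This reaction's own sum, 14.1 kcal/mol, misses the computed 13.9 kcal/mol by 0.2 kcal/mol: inside the margin.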